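The benzyl member: `O=[c:2]1[o:7][n:9][c:8](-[c:6]2ccccc2Cc2ccccc2)[o:1]1>>O=[C:2]=[O:7].c1ccc(Cc2cccc[c:6]2[N:9]=[C:8]=[O:1])cc1`. The methoxymethyl member: `COCc1cccc[c:6]1-[c:8]1[n:9][o:7][c:2](=O)[o:1]1>>COCc1cccc[c:6]1[N:9]=[C:8]=[O:1].O=[C:2]=[O:7]`.

Each of the two reactions drawn here, read from left to right, is a loss of carbon dioxide from a dioxazolone to an isocyanate (the Lossen type).

What stays the same in the benzyl member and the methoxymethyl member is the reacting core. Each molecule is a five-membered dioxazolone ring joined through one carbon-carbon bond to a benzene ring. Going round the heterocycle: C8 is bonded to O1, O1 to C2, C2 to O7, O7 to N9, and N9 back to C8 by a double bond. C2 also carries the carbonyl oxygen, and C8 carries the benzene ring through C6. The bond changes are identical in both reactions. C6-N9 forms, while C6-C8, N9-O7 and C2-O1 break. C8-O1 rises to a double bond, and O7-C2 rises to a double bond. Note to self: C6 trades C8 for N9 as its partner.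

The one thing that differs is the group on the benzene ring carbon next to C6. In the benzyl member, that group is a methylene carrying a phenyl ring. In the methoxymethyl member, it is a methylene carrying a methoxy group. Neither group contains a reacting atom: each stands ortho to C6, the atom that gains one bond and loses another. Both reactions give carbon dioxide, made of C2, O7 and the carbonyl oxygen. The other product is an aryl isocyanate, with N9 on C6, N9 double-bonded to C8 and C8 double-bonded to O1; it keeps the ortho group.

Which barrier is the lower is said only for gaps over 1.0 kcal/mol; the level and the medium stay the same throughout: B3LYP-D3(BJ)/def2-SVP, in the gas phase; a barrier means, for both members, the height above the reactant at its lowest located minimum; one set of geometries, from B3LYP-D3(BJ)/def2-SVP, serves both kinds of energy, and the harmonic frequencies come from there too; for the free energies every molecule counts as an ideal gas at 1 atm and 298.15 K.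

For the benzyl member the barrier in electronic energy is 38.3 kcal/mol, for the methoxymethyl member it is 41.5 kcal/mol: the benzyl member has the lower barrier, by 3.2 kcal/mol.

The benzyl member's barrier stands at 34.9 kcal/mol and the methoxymethyl member's at 37.3 kcal/mol in free energy: the benzyl member has the lower barrier, by 2.4 kcal/mol.

Between electronic energy and free energy the two barriers move by -3.4 kcal/mol (the benzyl member) and -4.2 kcal/mol (the methoxymethyl member); the gap between the two, counted as the methoxymethyl member's barrier less the benzyl member's, changes from +3.2 kcal/mol to +2.4 kcal/mol, by 0.8 kcal/mol.

Among 269 counted pairs that 190 reactions of the class form, a barrier's move has a median size of 4.3 kcal/mol, a gap's move one of 0.2 kcal/mol, and eight of ten gaps move by no more than 0.5 kcal/mol; of the 63 pairs whose gap is called in electronic energy, the order in free energy is the same in 36, the reverse in none and too close to call in 27; this pair is among those counted.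

As for a further pair of this class, the gap in electronic energy carries over to free energy as it is, within 0.5 kcal/mol in eight cases of ten; the barriers themselves move at least twice as far: 4.3 kcal/mol in the median against 0.2 kcal/mol; how true the harmonic treatment is lies outside these numbers.

The gap of this pair moves by 0.8 kcal/mol, which lies beyond the 0.5 kcal/mol that covers eight cases of ten; and the order stands: the lower barrier is the benzyl member's in electronic energy and in free energy.

How often such an estimate holds was counted on some computed cases of the class; for further cases it may hold less often.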